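`C/[N+:2]([O-:8])=[CH:5]/C1CC1.N#C/[CH:7]=[CH:4]\C#N`

Two bonds have to be made, C5-C7 and O8-C4, and the reaction as drawn is `C/[N+:2]([O-:8])=[CH:5]/C1CC1.N#C/[CH:7]=[CH:4]\C#N>>C[N:2]1[O:8][C@H:4](C#N)[C@H:7](C#N)[C@H:5]1C1CC1`. The step drawn here, read from left to right, is a 1,3-dipolar cycloaddition of a nitrone to an alkene. Nothing has to be broken outright: C5-N2 drops to a single bond, and C7-C4 drops to a single bond.

One partner is `C/[N+:2]([O-:8])=[CH:5]/C1CC1`. Its N2 carries a methyl group and the oxygen O8, and on the drawing N2 holds the formal positive charge and O8 the formal negative charge. N2 is double-bonded to C5, and C5 carries one hydrogen and the cyclopropyl group. The other partner is `N#C/[CH:7]=[CH:4]\C#N`. It is a two-carbon alkene, C7 double-bonded to C4, and each of these carbons holds one hydrogen and one cyano group.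

C5 bonds to C7 and O8 bonds to C4, so a ring closes. The product is `C[N:2]1[O:8][C@H:4](C#N)[C@H:7](C#N)[C@H:5]1C1CC1`. It holds a five-membered ring. Walking round it from the nitrogen gives N2, O8, C4, C7, C5 and back to N2. The methyl group stays on N2, the cyclopropyl group on C5, and one cyano group each on C4 and C7. The transition state in the calculation is the endo one, with cyano as the reference group, and its reacting atoms form a ring of five atoms.

What a synthetic chemist wants from all this is plain: how high the climb is and where the top sits. Here energies are given in electronic energy at B3LYP-D3(BJ)/def2-SVP in the gas phase and a barrier is counted from the complex of the two partners, unless something else is named. Likewise charges are IAO charges and bond orders are Wiberg bond orders in the IAO basis. The path has a single stage.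

Watch the gap between C5 and C7 and the gap between O8 and C4. 23% of the way along the stretch of the path in which the bonds change, the electronic energy at B3LYP-D3(BJ)/def2-SVP in the gas phase lies 7.6 kcal/mol above the complex of the two partners; C5-C7 measures 2.47 Å (bond order 0.13), O8-C4 measures 2.25 Å (0.17).

Where does the transition state lie? The transition state is reached at 55% of the stretch of the path in which the bonds change. How high is it? The calculation gives a 13.7 kcal/mol barrier at B3LYP-D3(BJ)/def2-SVP in the gas phase, in electronic energy, above the complex of the two partners. Beside it stands a 14.6 kcal/mol barrier at ωB97M-V/def2-TZVP//B3LYP-D3(BJ)/def2-SVP in the gas phase, in electronic energy, above the complex of the two partners. How far have C5-C7 and O8-C4 come there, as a pair? At the transition state the two forming bonds stand, on average, at 45% of their change in bond order; under 40% counts as early and over 60% as late, so it is central; the per cent of the stretch measures something else, the place on the way.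

Now look once more at C5-C7 and O8-C4. 98% of the way along the stretch of the path in which the bonds change, the electronic energy at B3LYP-D3(BJ)/def2-SVP in the gas phase lies 5.5 kcal/mol below the complex of the two partners; C5-C7 measures 1.64 Å (bond order 0.88), O8-C4 measures 1.53 Å (0.87). The path goes on beyond the point at 98% of that stretch: the energy there is still 3.9 kcal/mol above the minimum at the product end of the path. The step as drawn has a -9.4 kcal/mol reaction energy at B3LYP-D3(BJ)/def2-SVP in the gas phase, in electronic energy, between the minima at the two ends of the path. For steps much like this one the more reliable ωB97M-V/def2-TZVP puts the reaction energy about 9 kcal/mol lower than B3LYP-D3(BJ)/def2-SVP does, which would make it about -18 kcal/mol for this step.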